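A: Take the reaction as drawn: `CCC[C:9]#[N+:4][N-:8]/[CH:7]=[N:5]/C>>CCC[c:9]1[n:4][n:8][cH:7][n:5]1C`. C9 carries the propyl group and stands in a triple bond to N4, which bears the formal plus charge. N8 bears the formal minus charge and links N4 to C7, a carbon with one hydrogen. C7 stands in a double bond to N5, and N5 carries the methyl group.

B: So the propyl group sits on one end of the chain and the methyl group on the other. Now the right side of the arrow.

A: That side is a neutral five-membered ring. Its atoms are C9, N4, N8, C7 and N5, with the propyl group on C9 and the methyl group on N5, as on the left. C9-N5 is the new bond, joining the two ends of the chain.

B: Draw the ring with localised double bonds. C9-N4 drops to a double bond, C7-N5 drops to a single bond, and N8-C7 rises to a double bond. The hydrogen stays on C7.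

A: As drawn, from left to right, this step is a ring closure of an N-imidoyl nitrile imine to a 4H-1,2,4-triazole.

B: Name the conventions, then.

A: First, what follows is electronic energy at B3LYP-D3(BJ)/def2-SVP in the gas phase, with each barrier counted from the minimum at the reactant end of the path, wherever nothing else is named. As for bonds, the charges are IAO charges and the bond orders are of Wiberg's kind, in the IAO basis.

B: Where does the transition state lie?

A: The transition state lies at 16% of the stretch of the path in which the bonds change.

B: How far apart do C9 and N5 stand at that point, and at what energy?

A: Once 16% of the stretch of the path in which the bonds change lies behind, the electronic energy at B3LYP-D3(BJ)/def2-SVP in the gas phase has come to 7.2 kcal/mol above the minimum at the reactant end of the path; C9-N5 measures 2.46 Å (bond order 0.20).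

B: How high is the barrier?

A: The computed path has a barrier of 7.2 kcal/mol at B3LYP-D3(BJ)/def2-SVP in the gas phase, in electronic energy, above the minimum at the reactant end of the path. Beside it stands a barrier of 5.1 kcal/mol at ωB97M-V/def2-TZVP//B3LYP-D3(BJ)/def2-SVP in the gas phase, in electronic energy, above the minimum at the reactant end of the path.

B: How far has the forming bond come in its bond order at the transition state?

A: At the transition state the forming bond stands at 11% of its change in bond order; under 40% counts as early and over 60% as late, so it is early; the per cent of the stretch measures something else, the place on the way. The path runs in one stage.

B: At which point of the stretch is C9-N5 midway through its change?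

A: C9-N5 has made half of its change by 56% of the stretch of the path in which the bonds change.

B: What do C9-N5 and the energy show near the close of the stretch?

A: Once 99% of the stretch of the path in which the bonds change lies behind, the electronic energy at B3LYP-D3(BJ)/def2-SVP in the gas phase has come to 36.7 kcal/mol below the minimum at the reactant end of the path; C9-N5 measures 1.47 Å (bond order 1.14). The point at 99% of that stretch is not the path's end: its energy stands 14.9 kcal/mol above the minimum at the product end of the path. The calculation assigns the step a reaction energy of -51.6 kcal/mol at B3LYP-D3(BJ)/def2-SVP in the gas phase, in electronic energy, between the minima at the two ends of the path. This step's reaction energy is better taken from ωB97M-V/def2-TZVP, which on the same geometries gives -59.6 kcal/mol.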